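The bonds to be made in `[CH2:7]=[N+:6]=[N-:5].COB(OC)[C:9]#[CH:8]>>COB(OC)[C:9]1=[CH:8][N:5]=[N:6][CH2:7]1` are C7-C9 and N5-C8. No bond breaks outright. C7-N6 drops to a single bond, and C9-C8 drops to a double bond. N6-N5 is drawn double on both sides of the arrow.

Which atoms of the reactants take part? Diazomethane offers a chain of three heavy atoms: the methylene carbon C7, the central nitrogen N6 and the terminal nitrogen N5. As drawn, N6 carries the positive formal charge and N5 the negative one. The alkyne offers two carbons. C9 bears the dimethoxyboryl group, and C8 is the terminal carbon with its hydrogen.

Which end joins to which? The labels settle it. The carbon end of diazomethane, C7, ends up bonded to the boron-bearing carbon C9, and the nitrogen end, N5, ends up bonded to C8, the carbon with the hydrogen. The chain and the two alkyne carbons are joined at both ends, so a ring closes.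

What does the product look like? Its ring has five atoms, running C7, C9, C8, N5, N6 and back to C7. C9 and C8 share the carbon-carbon double bond of the ring, and C9 keeps the boron group. N5 and N6 share the nitrogen-nitrogen double bond. C7 is now a methylene carbon between C9 and N6, still with its two hydrogens. The formal charges on N5 and N6 are gone: the product is drawn with none.

And the saddle point between the two sides? At it the reacting atoms form a ring of five atoms, and both new bonds belong to this one step. How high is the barrier of this step?

Energies are electronic, at B3LYP-D3(BJ)/def2-SVP; the barrier is counted from the complex of the two partners; each number in a solvent rests on single points at the gas-phase geometries and is set against the gas phase; 0.5 kcal/mol or less counts as about the same. For this ring closure the calculation finds a barrier of 17.2 kcal/mol in the gas phase.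

The conductor-like model raises the barrier by 0.4 kcal/mol in acetonitrile and raises it by 0.2 kcal/mol in toluene: both count as about the same as in the gas phase. SMD lowers the barrier by 0.4 kcal/mol in acetonitrile and lowers it by 0.5 kcal/mol in toluene: both count as about the same as in the gas phase. Between the conductor-like model and SMD the barrier differs most for acetonitrile: by 0.8 kcal/mol, SMD's being the lower.

Charges are IAO charges. The labelled atoms are C7, N6 and N5 of diazomethane and C8 and C9 of the alkyne, and at them C7-C9 and N5-C8 form, C7-N6 drops to a single bond and C9-C8 drops to a double bond. Signs aside, the labelled atoms bear 0.25 e less charge at the transition state than at the reactant end of the path. Of every 100 steps computed alike whose labelled atoms bear over 0.10 e less charge, signs aside, at the transition state, acetonitrile in the conductor-like model lowers the barrier in 31, leaves it about the same in 36 and raises it in 33: this step is one of the 36 with about the same barrier; in SMD acetonitrile leaves this step's barrier about the same.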